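Start with what you can read off the drawing, `C[CH:3]=[O:1].C/[CH:9]=[CH:5]\N>>C[C@H:3]1[O:1][C@@H:5](N)[C@H:9]1C`: a methyl group and a hydrogen sit on the carbonyl carbon C3, a methyl group and a hydrogen sit on the alkene carbon C9, and an amino group and a hydrogen sit on its neighbour C5. The class of this step gathers steps that start from two molecules, drawn from a public data set and recomputed alike, in each of which, as here, a carbon-carbon bond forms, a carbon-oxygen bond forms, a carbon-carbon double bond becomes a single bond and a carbon-oxygen double bond becomes a single bond. Membership goes by the changing bonds and by which of them share an atom, not by what else the molecules bear; the largest member has 10 non-hydrogen atoms.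

What are the two molecules? One is acetaldehyde, whose carbon-oxygen double bond joins C3 to O1. The other is an enamine: its double bond joins C5 to C9, and the nitrogen stands directly on C5. You can also see the methyl group and the amino group drawn cis across C5-C9.

Which atoms meet? The bond C3-C9 forms between the carbonyl carbon and the methyl-bearing alkene carbon. The bond O1-C5 forms between the carbonyl oxygen and the amino-bearing carbon. C5-C9 drops to a single bond, and C3-O1 drops to a single bond.

What is new in the product? You now have an oxetane, a ring of four atoms in the order O1, C3, C9, C5. In it C5 bears both O1 and the amino group, and C3 and C9 are each bonded to the other. All three of these carbons are drawn as stereocentres.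

The geometries come from B3LYP-D3(BJ)/def2-SVP; the barriers, electronic energies in the gas phase, count from the separated molecules. 37.1 kcal/mol at B3LYP/def2-SVP, 31.4 kcal/mol at B3LYP-D3(BJ)/def2-SVP: this step's barrier moves by -5.7 kcal/mol between the two. Eight of ten of the 193 steps of its class computed alike show a move between -7.1 kcal/mol and -4.8 kcal/mol, with a median of -5.7 kcal/mol: this step lies inside that span. What carries over to a next step computed alike is the barrier at B3LYP/def2-SVP plus the class's median, with an allowance of 1.4 kcal/mol, as an estimate of the barrier at B3LYP-D3(BJ)/def2-SVP: it held in eight of ten or more of these steps. Left as it stands, this step's 37.1 kcal/mol at B3LYP/def2-SVP lies 5.7 kcal/mol from its barrier at B3LYP-D3(BJ)/def2-SVP; the class's median added gives a sum of 31.4 kcal/mol, 0.0 kcal/mol away: within the allowance. This step is itself among the 193 steps counted.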